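Read off what sits on and next to the reacting atoms in this reaction: `CS[CH:7]=[C:8]=O.C1C[CH:3]=[CH:4]O1>>CS[C@@H:7]1[C:8](=O)[C@H:4]2OCC[C@@H:3]12`. As drawn, from left to right, this step is a [2+2] cycloaddition of a ketene with an alkene to a cyclobutanone. Start with the ketene, `CS[CH:7]=[C:8]=O`. What does C7 bear? One hydrogen and a sulfur atom, and that sulfur bears a methyl group. C7 is double-bonded to C8, and C8 is double-bonded to oxygen, so C8 bears no hydrogen and no further group. You have three atoms in a row, C7, C8 and oxygen, linked by two double bonds.

Now the partner, `[CH:3]1=[CH:4]OCC1`. What is it? A five-membered ring with one oxygen atom and one carbon-carbon double bond, C4-C3. C3 and C4 each bear one hydrogen. What stands next to them? C4 is bonded directly to the ring oxygen. C3 is bonded to a methylene group, and that methylene is bonded to a second one, which is bonded to the ring oxygen. So you can tell the two ends of the double bond apart: oxygen at C4, carbon at C3.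

Which bonds change? Read the labels on both sides. Two bonds form, each between the two molecules: C7-C3 forms, and C8-C4 forms. The carbon with the sulfur on it pairs with the carbon next to the methylene, and the carbon with the oxygen on it pairs with the carbon next to the ring oxygen. Two further bonds change their order: C7-C8 drops to a single bond, and C4-C3 drops to a single bond.

And what is new in the product, `CS[C@@H:7]1[C:8](=O)[C@H:4]2OCC[C@H:3]21`? A four-membered ring of C7, C8, C4 and C3, sharing the C4-C3 bond with the five-membered ring. C7 now bears the sulfur and one hydrogen, and C8 is a carbonyl carbon.

In this class two molecules meet at the saddle point; level, geometries and harmonic frequencies: B3LYP-D3(BJ)/def2-SVP; ideal gases, 298.15 K, 1 atm each; barriers count from the separated molecules. From electronic to Gibbs free energy a barrier adds three changes: zero-point energy, thermal enthalpy, and entropy times minus the temperature. This reaction's barrier: 17.8 kcal/mol in electronic energy, 32.0 kcal/mol in free energy; the correction is +14.2 kcal/mol. Two molecules become one unit at the saddle point, so free motion turns into vibration: the entropy term alone comes to +13.8 kcal/mol. Four in five of 86 counted reactions of the class show a correction from +12.9 kcal/mol to +14.9 kcal/mol, median +14.1 kcal/mol; here it lies inside that range. What to try on a further reaction of the class: add 14.1 kcal/mol, allow a margin of 1.2 kcal/mol; at least four cases in five stayed inside that. Here: 17.8 kcal/mol plus 14.1 kcal/mol makes 31.9 kcal/mol, against 32.0 kcal/mol computed: 0.1 kcal/mol apart, inside the margin.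

How often such an estimate holds was counted on some computed cases of the class; for further cases it may hold less often.

With the geometries unchanged, a better level, ωB97M-V/def2-TZVP, gives this step an electronic barrier of 25.9 kcal/mol.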